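In `COC(OC)[CH2:5]/[CH:7]=[CH:2]\[CH:6]=[CH2:8]`, C5 carries H5 and a dimethoxymethyl group, an acetal carbon bearing two methoxy groups. C5 stands next to the cis double bond between C7 and C2. Beyond that double bond, C2 is joined to C6, and the double bond between C6 and C8 ends in a methylene carbon, C8. C5 and C8 are thus the two ends of a chain of five carbon atoms.

The reaction as drawn, `COC(OC)[CH2:5]/[CH:7]=[CH:2]\[CH:6]=[CH2:8]>>COC(OC)/[CH:5]=[CH:7]/[CH:2]=[CH:6]\[CH3:8]`, moves H5 from one end of this chain to the other. The H5-C5 bond breaks and the H5-C8 bond forms. C5-C7 rises to a double bond and C2-C6 rises to a double bond, while C7-C2 drops to a single bond and C6-C8 drops to a single bond. C8 ends as a methyl carbon, and the acetal group stays on C5.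

Both paths start from this one structure and make and break exactly these bonds. What separates them is the configuration of the product. The EZ-alkenes path leads to `[CH3:8]/[CH:6]=[CH:2]\[CH:7]=[CH:5]\C(OC)OC`, where the acetal group and C2 stand trans across the new double bond between C5 and C7. The ZZ-alkenes path leads to `[CH3:8]/[CH:6]=[CH:2]\[CH:7]=[CH:5]/C(OC)OC`, where these two stand cis. At the other new double bond, between C2 and C6, C7 and C8 stand cis in both products.

The forecaster reasoned that the two paths would differ only in where the acetal group on C5 sits while the hydrogen is in flight. It reasoned that the group would point outward on the EZ-alkenes path and inward over the face of the diene on the ZZ-alkenes path. The inward group should press against the hydrogens on C2 and C6 and against H5 itself. The forecaster argued that the outward group would stay free in space. The forecaster judged that a cis double bond bearing a branched group would be less stable than its trans partner. The forecaster expected that part of this cost would already be present at the transition state. The forecaster expected that the EZ-alkenes path would have the lower barrier, and it guessed a size for the gap between the two barriers.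

Unless something else is named, an energy here is an electronic energy at ωB97M-V/def2-TZVP on geometries from B3LYP-D3(BJ)/def2-SVP in the gas phase, and a barrier is counted from the reactant at its lowest located minimum. The blind forecast that the EZ-alkenes path would have the lower barrier holds: the barrier in electronic energy above the reactant at its lowest located minimum at ωB97M-V/def2-TZVP//B3LYP-D3(BJ)/def2-SVP in the gas phase on the EZ-alkenes path, 37.3 kcal/mol, is lower than that on the ZZ-alkenes path, 40.6 kcal/mol. For the size of the separation, the blind forecast of 2.5 kcal/mol for the gap by which the EZ-alkenes path would lie below the other, both barriers taken in electronic energy above the reactant at its lowest located minimum at ωB97M-V/def2-TZVP//B3LYP-D3(BJ)/def2-SVP in the gas phase, came out 0.8 kcal/mol too small, which counts as a hit.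

At the fork, the EZ-alkenes path is favoured over the ZZ-alkenes path, of the paths computed, and the barrier in electronic energy above the reactant at its lowest located minimum at ωB97M-V/def2-TZVP//B3LYP-D3(BJ)/def2-SVP in the gas phase of the ZZ-alkenes path lies 3.3 kcal/mol above that of the EZ-alkenes path.

What, then, do the two saddle points look like? Bond orders are Wiberg bond orders in the IAO basis, at B3LYP-D3(BJ)/def2-SVP. Along the reaction coordinate, the transition state is central in both paths. The transfer of H5 is the next thing to examine. H5-C5 and H5-C8 are about equally far along at the EZ-alkenes transition state. Turning to the other path, at the ZZ-alkenes transition state, H5-C5 and H5-C8 are about equally far along. Set side by side, the two paths are about the same in the mean share of their change in bond order that the two forming and breaking bonds have made, the share of its change in bond order that H5-C8 has made, the share of its change in bond order that H5-C5 has made and the synchronicity, all at the transition state.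

The two products are where the drawn structures differ most plainly, at the configuration across the bond between C5 and C7. For these two end points, the reaction energy in electronic energy between the separate, relaxed molecules of the two sides at ωB97M-V/def2-TZVP//B3LYP-D3(BJ)/def2-SVP in the gas phase on the ZZ-alkenes path, 1.3 kcal/mol, is higher than that on the EZ-alkenes path, -0.3 kcal/mol.

The geometry calculation itself supplies another reading of the two saddle points, and there the barrier in electronic energy above the reactant at its lowest located minimum at B3LYP-D3(BJ)/def2-SVP in the gas phase on the ZZ-alkenes path, 37.0 kcal/mol, is higher than that on the EZ-alkenes path, 33.7 kcal/mol.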